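The groups on and next to the reacting atoms can be read off the labelled drawing, `C[C:6]#[N+:5][CH-:1]/[C:8](C)=[C:7](/c1cccc(C#N)c1)[CH3:4]>>C/[CH:6]=[N:5]/[CH:1]=[C:8](/C)[C:7](c1cccc(C#N)c1)=[CH2:4]`, whose two sides in plain form are `CC#[N+][CH-]/C(C)=C(\C)c1cccc(C#N)c1` and `C=C(/C(C)=C\N=C\C)c1cccc(C#N)c1`. The step drawn here, read from left to right, is a [1,6] shift of hydrogen from a methyl group, cis to the dipole on the far carbon of the vinyl group, to the nitrile carbon of a C-vinyl nitrile ylide, giving a 2-azatriene. The reactant on the left is a neutral molecule that carries two formal charges, plus on N5 and minus on C1. C6 bears a methyl group and no hydrogen on this side. C4 is a methyl carbon attached to C7, and H4 is one of its three hydrogens. C7 also bears a phenyl ring with a cyano group in the meta position, and C8, the other end of the drawn double bond at C7, bears a methyl group of its own. The product on the right is an open chain of three double bonds with N5 inside it, and it carries no formal charge. Between the two sides, one bond to hydrogen is new and one is gone: H4-C6 forms and H4-C4 breaks. The carbons at the ends of that change are joined through a chain of six atoms, in the order C4, C7, C8, C1, N5, C6. C4-C7 rises to a double bond, and C4 is a methylene end on the right. C8-C1 rises to a double bond, and C7-C8 drops to a single bond. The triple bond between the nitrile carbon and N5 on the left is drawn double on the right, and C6 there holds the former H4 beside its methyl group.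

A single level serves throughout, B3LYP-D3(BJ)/def2-SVP in the gas phase, for geometries and harmonic frequencies too; both reaction energies are taken between the reactant and the product, each at its lowest located minimum, the reactant side's energy being taken off the product side's; in this class one molecule becomes another; for the free energies every species is an ideal gas at 1 atm and 298.15 K; the entropy term is minus the temperature times the change of entropy, product side less reactant side, a plus sign for entropy lost. In electronic energy the reaction energy is -21.9 kcal/mol, in free energy -20.7 kcal/mol: this step's correction comes to +1.2 kcal/mol. By itself the entropy term is +1.1 kcal/mol: no molecule is gained or lost, so almost none of the free motion becomes vibration, or vibration free motion; zero-point energy and thermal enthalpy make up the other +0.1 kcal/mol of the correction. For the 17,607 computed steps of whatever class in which one molecule becomes another, the largest with 26 non-hydrogen atoms, the correction has a median of +0.1 kcal/mol, and four in five lie between -1.6 kcal/mol and +3.1 kcal/mol; for a step whose class is not counted, that gives the rule by the count of molecules: the electronic reaction energy as it stands, margin 3.0 kcal/mol. Within the class, over 166 counted steps, the correction has its median at +2.2 kcal/mol; +1.3 kcal/mol to +3.2 kcal/mol holds four of five; the step told here stands under that range. The class's rule gives a further step's reaction energy in free energy as its electronic reaction energy plus 2.2 kcal/mol, and its margin is 1.0 kcal/mol, that range's farthest reach from its median, which covers at least four in five of the counted steps; neither margin says how accurate a reaction energy is at this level: each measures the spread of the correction. Worked on this step, the rule by the count of molecules keeps -21.9 kcal/mol; the calculation has -20.7 kcal/mol; the two lie 1.2 kcal/mol apart, inside the count's margin of 3.0 kcal/mol. Worked with the class's median, -21.9 kcal/mol plus 2.2 kcal/mol comes to -19.7 kcal/mol, which lies 1.0 kcal/mol from the computed -20.7 kcal/mol, inside the class's margin of 1.0 kcal/mol; the nearer estimate is the class's; a step beyond the end of the class's range that lies nearer the median can still lie inside the class's margin, which is that range's longer side.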